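`CC(=O)O[C@@H:7](C)[C:9](=O)[CH:8]=[N+:1]=[N-:4]`

Notes to self on this one. C7 is a stereocentre: it carries an acetoxy group through oxygen, a methyl group and a hydrogen, and its fourth bond goes to C9. C9 is a carbonyl carbon with no hydrogen on it. Next to it stands C8, which bears one hydrogen and the diazo group: N1 is the inner nitrogen with the formal plus charge, N4 the outer one with the formal minus charge. No bond inside the acetoxy group is among those that change, and neither is the bond from C7 to its oxygen.

The step as drawn: `CC(=O)O[C@@H:7](C)[C:9](=O)[CH:8]=[N+:1]=[N-:4]>>CC(=O)O[C@@H:7](C)[CH:8]=[C:9]=O.[N:1]#[N:4]`. The step drawn here, read from left to right, is a Wolff rearrangement.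

One reactant, two products. Two bonds break and one forms. C8-N1 breaks, and the two nitrogens leave as dinitrogen, with N1-N4 rising to a triple bond. C7-C9 breaks and C7-C8 forms, so C7 takes its acetoxy group, methyl group and hydrogen across from C9 to C8. C9-C8 rises to a double bond, and the oxygen on C9 stays where it is. The new organic molecule is a ketene: C8 now bears C7, its hydrogen and a double bond to C9, while C9 bears only C8 and its doubly bonded oxygen. Neither product carries a formal charge. As drawn, the arrangement of the four groups at C7 is kept, with C8 in the place that C9 held.

Gas phase, electronic energies, barriers from the reactant at its lowest located minimum; the geometries come from B3LYP-D3(BJ)/def2-SVP. At M06-2X/def2-TZVP this step's barrier is 43.0 kcal/mol, at ωB97M-V/def2-TZVP 39.7 kcal/mol: a move by -3.3 kcal/mol. Eight of ten of the 101 steps of its class computed alike show a move between -4.3 kcal/mol and -3.7 kcal/mol, with a median of -4.0 kcal/mol: this step lies over the upper end of that span. A next step of this class computed alike: its barrier at M06-2X/def2-TZVP plus the class's median, give or take 0.3 kcal/mol, is what to expect at ωB97M-V/def2-TZVP: it held in eight of ten or more of these steps. For this step the sum did not come within the allowance: 39.0 kcal/mol, 0.7 kcal/mol from its barrier at ωB97M-V/def2-TZVP; without the median added the miss is 3.3 kcal/mol; this step is one of the 101 steps counted.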